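`[BH3-:9][NH3+:7].C[C:1](C)=[N:5]c1ccccc1Cl>>[BH2:9][NH2:7].C[CH:1](C)[NH:5]c1ccccc1Cl`

`[BH3-:9][NH3+:7].C[C:1](C)=[N:5]c1c(F)c(F)c(F)c(F)c1F>>[BH2:9][NH2:7].C[CH:1](C)[NH:5]c1c(F)c(F)c(F)c(F)c1F`

The two reactions shown share their class: either one, taken from left to right as drawn, is a transfer of two hydrogens from an amine borane to an imine.

Same in the 2-chlorophenyl member and the pentafluorophenyl member: the left-hand side has the amine borane `[BH3-:9][NH3+:7]` beside an imine whose carbon C1 carries two methyl groups and a double bond to N5. The right-hand side has `[BH2:9][NH2:7]` beside an amine, with C1 and N5 joined by a single bond. Both hydrogens that change partners are named after the atoms they start on. H7 is bonded to N7 on the left and to N5 on the right. H9 is bonded to B9 on the left and to C1 on the right. Bond changes, for both members: H7-N5 and H9-C1 are new bonds on the right-hand side. H7-N7 and B9-H9 are gone. C1-N5 drops to a single bond. The formal charges drawn on B9 and N7 on the left are absent on the right.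

The one group that is changed is the aryl ring on N5. On each side of each reaction this ring is bonded directly to N5, an atom whose bonds change, and its attached carbon is two bonds from C1. In the 2-chlorophenyl member the chlorine stands on the ring carbon next to the one bonded to N5. In the pentafluorophenyl member a fluorine stands on each of the five remaining ring carbons.

Neither kind of energy has structures of its own: structures and harmonic frequencies are those of B3LYP-D3(BJ)/def2-SVP; lower means more negative or less positive, and a lower member is named only where the two differ by more than 1.0 kcal/mol; either member's reaction energy is a difference between the separate, relaxed molecules of the two sides: right-hand side less left-hand side; the four reaction energies are computed at B3LYP-D3(BJ)/def2-SVP for the gas phase; in the free energies the temperature is 298.15 K and each molecule is an ideal gas at 1 atm. The 2-chlorophenyl member's reaction energy in electronic energy amounts to -30.0 kcal/mol, the pentafluorophenyl member's to -28.9 kcal/mol; the difference comes to 1.1 kcal/mol, and the lower value belongs to the 2-chlorophenyl member. For the reaction energy in free energy the calculation returns -27.7 kcal/mol for the 2-chlorophenyl member and -27.2 kcal/mol for the pentafluorophenyl member: too close to call, the difference being 0.5 kcal/mol. On paper, the pentafluorophenyl member's reaction forwards and the 2-chlorophenyl member's backwards add up to an exchange, whose energy is the pentafluorophenyl member's reaction energy less the 2-chlorophenyl member's. The shifts from electronic energy to free energy are +2.3 kcal/mol (the 2-chlorophenyl member) and +1.7 kcal/mol (the pentafluorophenyl member): the difference goes from +1.1 kcal/mol to +0.5 kcal/mol, a change of 0.6 kcal/mol. The count for this class covers 152 pairs built from 126 reactions: one reaction energy shifts by 2.0 kcal/mol and a pair's difference by 0.4 kcal/mol (median sizes); in eight pairs out of ten the difference changes by 0.8 kcal/mol at most; a lower member is named in electronic energy in 96 pairs; in free energy that member stays lower in 84, gives way in none, and the call is too close in 12; this pair was itself counted for the class. In the case of one more pair from this class, the difference in electronic energy serves as the estimate in free energy, to within 0.8 kcal/mol eight times out of ten; the ranking is kept in 84 of 96 ranked pairs; single reaction energies are shifted at least twice as much, 2.0 kcal/mol against 0.4 kcal/mol in the median; agreement between the two settings is counted; the accuracy of the harmonic treatment is a separate matter. Carried over unchanged, this pair's difference would be off by 0.6 kcal/mol, within the 0.8 kcal/mol allowed; the ranking that can be given in electronic energy, with the 2-chlorophenyl member lower, is too close to call in free energy.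

How often such an estimate holds was counted on some computed cases of the class; for further cases it may hold less often.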